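`C[N-:1][N+:7]#[C:6]C(F)(F)F.CN(C)C(=O)[C:5](C)=[CH2:8]`

Two bonds have to be made here, C6-C8 and N1-C5, and you can read them off this drawing: `C[N-:1][N+:7]#[C:6]C(F)(F)F.CN(C)C(=O)[C:5](C)=[CH2:8]>>CN(C)C(=O)[C@@:5]1(C)[N:1](C)[N:7]=[C:6](C(F)(F)F)[CH2:8]1`.

As drawn, from left to right, this step is a 1,3-dipolar cycloaddition of a nitrile imine to an alkene.

Take the left-hand partner on its own, `C[N-:1][N+:7]#[C:6]C(F)(F)F`. Here N1 carries a methyl group and the negative charge, N7 carries the positive charge, and C6 carries the trifluoromethyl group. Now the right-hand partner, `CN(C)C(=O)[C:5](C)=[CH2:8]`. C5 carries a methyl group and the dimethylamide group, and C8 is the methylene end of the double bond to C5.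

Then look at what you get, `CN(C)C(=O)[C@@:5]1(C)[N:1](C)[N:7]=[C:6](C(F)(F)F)[CH2:8]1`. The product carries a five-membered ring. N1 is bonded to C5 and to N7, N7 is doubly bonded to C6, C6 is bonded to C8, and C8 is bonded to C5.

Now compare the two sides of the drawing. Nothing has to be broken outright. C8-C5 drops to a single bond. C6-N7 is drawn triple on the left and double on the right. N1-N7 is drawn single on both sides.

You have the atoms, and now you need the ground rules for the numbers. Here the level is B3LYP-D3(BJ)/def2-SVP in the gas phase, energies are told in electronic energy and a barrier is measured from the complex of the two partners, save where something else is named. The bond orders are of Wiberg's kind, in the IAO basis and the charges are IAO charges.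

Let us walk the path from the reactant end, and I want you to watch C6-C8 and N1-C5 at each stop. The point at 25% of the stretch of the path in which the bonds change has an electronic energy at B3LYP-D3(BJ)/def2-SVP in the gas phase of 11.1 kcal/mol above the complex of the two partners, with 2.31 Å for C6-C8 (bond order 0.23), 2.59 Å for N1-C5 (0.13).

Where does the transition state lie? 25% of the stretch of the path in which the bonds change lies before the transition state. And by the bond orders? Early or late is judged here by the bond orders: on average the two forming bonds have come 19% of their way at the transition state (early under 40%, late over 60%), which makes it early; the place on the way, in per cent of the stretch, is a second measure.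

How high is that climb? The calculation gives an 11.1 kcal/mol barrier at B3LYP-D3(BJ)/def2-SVP in the gas phase, in electronic energy, above the complex of the two partners. Right beside it stands an 11.9 kcal/mol barrier at ωB97M-V/def2-TZVP//B3LYP-D3(BJ)/def2-SVP in the gas phase, in electronic energy, above the complex of the two partners.

Do C6-C8 and N1-C5 change together or one after the other? Along the path C6-C8 changes before N1-C5. C6-C8 is half changed at 40% of the stretch of the path in which the bonds change, and N1-C5 is half changed at 61% of that stretch. Along the path the bonds change in one stage.

Stop once more and read the same two bonds, C6-C8 and N1-C5, at the next point you need. The point at 74% of the stretch of the path in which the bonds change has an electronic energy at B3LYP-D3(BJ)/def2-SVP in the gas phase of 18.7 kcal/mol below the complex of the two partners, with 1.57 Å for C6-C8 (bond order 0.93), 2.06 Å for N1-C5 (0.60).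

At 74% of that stretch the path is not yet at its end: the energy there lies 40.0 kcal/mol above the minimum at the product end of the path. The calculation gives a reaction energy of -58.7 kcal/mol at B3LYP-D3(BJ)/def2-SVP in the gas phase, in electronic energy, between the minima at the two ends of the path.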